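Bonds to track in `FC(F)(F)[C@@H:3]1[CH:1]=[CH:8][O:5]1>>FC(F)(F)/[CH:3]=[CH:1]\[CH:8]=[O:5]`: O5-C3, O5-C8, C1-C3 and C8-C1. O5-C3 breaks, the one bond on the list that goes. O5-C8 rises to a double bond, C1-C3 rises to a double bond, and C8-C1 drops to a single bond.

As drawn, from left to right, this step is a four-electron ring opening of a 2H-oxete.

What sits where. The reactant is a four-membered ring holding one oxygen and one carbon-carbon double bond. C3 is the saturated ring carbon: it carries one hydrogen and the trifluoromethyl group, and it is bonded to both O5 and C1. That group therefore sits directly on the carbon that parts from O5. C3 is drawn as a stereocentre, and the product has none. C8 carries one hydrogen, with single bonds to O5 and the double bond to C1. In the product the chain runs from the trifluoromethyl group through C3, C1 and C8 to O5, which ends up as the oxygen of an aldehyde end.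

For the bookkeeping, by bond order is meant the Wiberg bond order in the IAO basis, by charge the IAO charge, at B3LYP-D3(BJ)/def2-SVP.

Open points. How long has O5-C3 become at the saddle point? How far has it gone, and where do the three order changes stand by then? Does charge gather on O5 as it parts from C3? How high is the climb, and where does the step end?

The optimised saddle point has a single imaginary frequency of 778i cm-1. The stretch runs from an O5-C3 distance of 1.46 Å at the reactant end of the path to an O5-C3 distance of 1.99 Å at the transition state. The breaking bond shows O5-C3 with a bond order of 0.51, and O5-C3 stands at 48% of its change in bond order. The three bonds that change order show O5-C8 with a bond order of 1.42, C1-C3 with a bond order of 1.32 and C8-C1 with a bond order of 1.46. Where on the path does this structure lie? The transition state is central, and the path runs in one stage.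

Charge next. O5 holds -0.36 e on O5 at the reactant end of the path, then -0.39 e on O5 at the transition state. Its partner C3 holds 0.07 e on C3 at the reactant end of the path, then 0.04 e on C3 at the transition state.

Now the climb. Barriers are counted from the reactant at its lowest located minimum; unless something else is named they are given in electronic energy with zero-point energy, in the gas phase, at B3LYP-D3(BJ)/def2-TZVP//B3LYP-D3(BJ)/def2-SVP. How much does the height hang on the method? In the calculation, keeping the structures of the saddle point and of the minima on both sides as B3LYP-D3(BJ)/def2-SVP gave them, the barrier in electronic energy with zero-point energy above the reactant at its lowest located minimum in the gas phase is 28.2 kcal/mol at B3LYP-D3(BJ)/def2-SVP, 34.0 kcal/mol at M06-2X/6-311+G(d,p), 32.1 kcal/mol at PBE0-D3(BJ)/def2-SVP, 33.1 kcal/mol at ωB97X-D/def2-SVP and 27.0 kcal/mol at B3LYP-D3(BJ)/def2-TZVP.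

And a continuum medium? On that point, going from the gas phase to the SMD (solvation model based on density) continuum model of acetonitrile at B3LYP-D3(BJ)/def2-SVP, in electronic energy, moves the barrier, counted from the reactant at its lowest located minimum, by 0.9 kcal/mol, which counts as about the same. For the other solvent, going from the gas phase to the SMD (solvation model based on density) continuum model of toluene at B3LYP-D3(BJ)/def2-SVP, in electronic energy, moves the barrier, counted from the reactant at its lowest located minimum, by 0.4 kcal/mol, which counts as about the same.

The step ends with a reaction energy in electronic energy with zero-point energy between the separate, relaxed molecules of the two sides at B3LYP-D3(BJ)/def2-TZVP//B3LYP-D3(BJ)/def2-SVP in the gas phase that comes to -27.1 kcal/mol.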